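`O=C1CC[CH:1]=[C:2]1Br.Fc1c(F)c(F)c([C:4](=[O:5])[O:8][OH:7])c(F)c1F>>O=C1CC[C@H:1]2[C@:2]1(Br)[O:7]2.Fc1c(F)c(F)c([C:4]([OH:5])=[O:8])c(F)c1F`

`O=C1CC[CH:1]=[C:2]1Br.Clc1ccc([C:4](=[O:5])[O:8][OH:7])cc1>>O=C1CC[C@@H:1]2[C@@:2]1(Br)[O:7]2.Clc1ccc([C:4]([OH:5])=[O:8])cc1`

As drawn, from left to right, either reaction is an epoxidation of an alkene by a peracid (the Prilezhaev reaction).

One change separates these two reactions: the group on C4 of the peracid, pentafluorophenyl in the pentafluorophenyl member and 4-chlorophenyl in the 4-chlorophenyl member. Both members use the same alkene, a cyclopentenone: a five-membered ring with a ketone and a bromine on the alkene carbon next to the ketone carbon. Labels for that partner: C1 is the alkene carbon bearing one hydrogen, and C2 is the alkene carbon bearing the bromine. In the peracid, C4 is the carbonyl carbon, double-bonded to O5 and single-bonded to O8; O8 is bonded to O7, and O7 to H7.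

Bond changes, the same for both members: C1-O7 and C2-O7 form, O7-O8 breaks, O7-H7 breaks, and H7-O5 forms. C1-C2 drops to a single bond, C4-O5 drops to a single bond, and O8-C4 rises to a double bond.

Where the varied group sits: its ring is bonded directly to C4, and C4 is bonded to O5 and O8, both of which gain or lose a bond. In the pentafluorophenyl member, fluorine occupies all five remaining ring positions. In the 4-chlorophenyl member, a single chlorine stands para to the ring carbon bonded to C4.

Products: O7 bridges C1 and C2 to give the epoxide, with the bromine still on C2. The members' epoxides are drawn as mirror images, but each reaction gives both enantiomers. The second product is the carboxylic acid that carries the member's group on C4.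

Either member's barrier starts from the separated molecules; which barrier is the lower is said only for gaps over 1.0 kcal/mol; no structure is optimised anew in the solvent model: the geometries are the gas-phase ones; electronic energy and the level B3LYP-D3(BJ)/def2-SVP hold for every barrier here.

In the gas phase one finds a barrier of 11.7 kcal/mol for the pentafluorophenyl member and of 13.8 kcal/mol for the 4-chlorophenyl member: the pentafluorophenyl member has the lower one, by 2.1 kcal/mol.

In a conductor-like polarizable continuum model of toluene, the pentafluorophenyl member has a barrier of 12.1 kcal/mol and the 4-chlorophenyl member one of 14.5 kcal/mol: the pentafluorophenyl member has the lower one, by 2.4 kcal/mol.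

The change from the gas phase to the conductor-like model of toluene moves the pentafluorophenyl member's barrier by +0.4 kcal/mol and the 4-chlorophenyl member's by +0.7 kcal/mol; the 4-chlorophenyl member's barrier less the pentafluorophenyl member's makes a gap of +2.1 kcal/mol before the change and of +2.4 kcal/mol after, a move of 0.3 kcal/mol.

Among 549 counted pairs that 402 reactions of the class form, a gap moves by 0.3 kcal/mol in the median where a barrier moves by 0.8 kcal/mol (sizes alone), and by 0.7 kcal/mol or less in eight pairs of ten; 388 of the pairs have a gap that is called in the gas phase: in the conductor-like model of toluene the order is kept in 357 of these, turned round in none and too close to call in 31; this pair is one of those counted.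

If a further pair of this class is in question, carry the gap over from the gas phase to the conductor-like model of toluene unchanged and allow 0.7 kcal/mol, which covers eight cases of ten; the barriers themselves move at least twice as far: 0.8 kcal/mol in the median against 0.3 kcal/mol; these numbers are on the change of medium alone, not on how true the continuum model is.

Here the gap moves by 0.3 kcal/mol and so lies within the 0.7 kcal/mol that eight of ten keep; the pentafluorophenyl member has the lower barrier in the gas phase and in the conductor-like model of toluene alike: the order holds.

How often such an estimate holds was counted on some computed cases of the class; for further cases it may hold less often.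

B3LYP-D3(BJ)/def2-SVP puts the gas-phase barriers too low. On the same geometries ωB97M-V/def2-TZVP gives gas-phase barriers of 24.5 kcal/mol for the pentafluorophenyl member and 27.2 kcal/mol for the 4-chlorophenyl member, though it may overshoot there.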